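The bonds to be made and broken carry their atom labels in the reaction as drawn: `CC(C)[C:6]#[CH:5].Cl[B:3](Cl)[Cl:8]>>CC(C)/[C:6](=[CH:5]/[B:3](Cl)Cl)[Cl:8]`. As drawn, from left to right, this step is a haloboration of an alkyne, boron and the halogen adding to one side over four centres. The left side holds two molecules: the terminal alkyne `[CH:5]#[C:6]C(C)C`, with an isopropyl group on the internal carbon C6 and a hydrogen on the terminal carbon C5, and boron trichloride `Cl[B:3](Cl)[Cl:8]`, in which B3 is bound to three chlorine atoms, Cl8 among them. The right side holds one molecule, the alkenyl dichloroborane `CC(C)/[C:6]([Cl:8])=[CH:5]/[B:3](Cl)Cl`. Two bonds are new on the product side: C5-B3 joins boron to the terminal carbon, and C6-Cl8 joins the migrating chlorine to the carbon that bears the isopropyl group. One bond is gone: B3-Cl8. C5-C6, a triple bond in the alkyne, is a double bond in the product. Across that double bond, B3 and Cl8 stand on the same side, and the isopropyl group stands opposite B3. The geometries, the harmonic frequencies and the energies all come from one level, B3LYP-D3(BJ)/def2-SVP in the gas phase; both reaction energies are differences between the separate, relaxed molecules of the two sides, product side less reactant side; throughout this class two molecules become one. This step's reaction energy is -24.3 kcal/mol in electronic energy and -21.5 kcal/mol with zero-point energy: a correction of +2.8 kcal/mol. Joining two molecules into one turns part of their free motion into vibrations; each vibration holds zero-point energy even at absolute zero, and the product side carries more of that energy. Whatever the class, over 22,029 computed steps in which two molecules become one, the largest with 28 non-hydrogen atoms, the corrections have their median at +4.5 kcal/mol; +3.4 kcal/mol to +5.6 kcal/mol holds four in five; for a step whose class is not counted, that gives: electronic reaction energy plus 4.5 kcal/mol, margin 1.1 kcal/mol. That margin comes from the classes counted, most of them cycloadditions, and holds less often outside them. In this one class 62 steps are counted: median correction +2.7 kcal/mol, four fifths of them between +2.4 kcal/mol and +3.1 kcal/mol; this step lies inside that range. The class's rule gives a further step's reaction energy with zero-point energy as its electronic reaction energy plus 2.7 kcal/mol, give or take 0.4 kcal/mol, as far as that range reaches from the median; such a margin covers the correction alone and says nothing of how accurate either reaction energy is. For this step the coarser estimate is -19.8 kcal/mol, the computed value -21.5 kcal/mol: 1.7 kcal/mol away, outside the coarser rule's margin of 1.1 kcal/mol. With the class's median instead, -24.3 kcal/mol plus 2.7 kcal/mol makes -21.6 kcal/mol, 0.1 kcal/mol away from the computed -21.5 kcal/mol, inside the class's margin of 0.4 kcal/mol; of the two the class's rule lands nearer.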